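Begin with what needs no calculation at all: the structures. The step as drawn is `CC/[CH:4]=[CH:8]/[CH2:7][O:3][C:6](C(Cl)(Cl)Cl)=[NH:5]>>CC[C@@H:4]([CH:8]=[CH2:7])[NH:5][C:6](C(Cl)(Cl)Cl)=[O:3]`. On the left, C4 carries an ethyl group and is double-bonded to C8, C8 is joined to the methylene carbon C7, and C7 is joined to O3. Beside O3 stands C6, which carries the trichloromethyl group and a double bond to N5. On the right, C4 carries the ethyl group, C8 and N5, while C6 carries the trichloromethyl group, N5 and a double bond to O3.

Reading across, N5-C4 forms and O3-C7 breaks. C6-O3 rises to a double bond and N5-C6 drops to a single bond; C7-C8 rises to a double bond and C8-C4 drops to a single bond. As drawn, from left to right, this step is a [3,3]-sigmatropic rearrangement of an allylic imidate to an amide (the Overman type). At the saddle point, the reacting atoms form a ring of six atoms, in a chair.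

That settles which bonds change. What has to be known next is the height of that saddle point. How high is it, and counted from where? If the same geometries go to other levels, what does each return? And where does the step end? An energy answers these only once its terms are fixed. Unless something else is named, an energy here is an electronic energy at ωB97M-V/def2-TZVP on geometries from B3LYP-D3(BJ)/def2-SVP in the gas phase and a barrier is counted from the reactant at its lowest located minimum. For the step as drawn, the calculation gives a 34.1 kcal/mol barrier above the reactant at its lowest located minimum, in electronic energy at ωB97M-V/def2-TZVP//B3LYP-D3(BJ)/def2-SVP in the gas phase.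

Is that the barrier, then, or one barrier among several? The test keeps the structures fixed and changes the level alone. On the geometries optimised at B3LYP-D3(BJ)/def2-SVP, the saddle point's and those of the minima on both sides, the barrier in electronic energy above the reactant at its lowest located minimum in the gas phase comes to 28.7 kcal/mol at B3LYP-D3(BJ)/def2-SVP, 36.2 kcal/mol at M06-2X/def2-TZVP, 32.6 kcal/mol at PBE0-D3(BJ)/def2-SVP, 34.4 kcal/mol at ωB97X-D/def2-TZVP and 34.1 kcal/mol at ωB97M-V/def2-TZVP.

Each of those figures still needs a reference, and the one to take is the level that produced the geometries. In electronic energy in the gas phase, the change from B3LYP-D3(BJ)/def2-SVP to PBE0-D3(BJ)/def2-SVP//B3LYP-D3(BJ)/def2-SVP raises the barrier, counted from the reactant at its lowest located minimum, by 3.9 kcal/mol. Next, in electronic energy in the gas phase, the change from B3LYP-D3(BJ)/def2-SVP to ωB97X-D/def2-TZVP//B3LYP-D3(BJ)/def2-SVP raises the barrier, counted from the reactant at its lowest located minimum, by 5.7 kcal/mol. Then, in electronic energy in the gas phase, the change from B3LYP-D3(BJ)/def2-SVP to M06-2X/def2-TZVP//B3LYP-D3(BJ)/def2-SVP raises the barrier, counted from the reactant at its lowest located minimum, by 7.5 kcal/mol.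

One question remains: where does the step lead, once past the saddle point? The path has a reaction energy of -17.8 kcal/mol between the minima at the two ends of the path, in electronic energy at B3LYP-D3(BJ)/def2-SVP in the gas phase. The step has a reaction energy of -15.6 kcal/mol between the minima at the two ends of the path, in electronic energy at ωB97M-V/def2-TZVP//B3LYP-D3(BJ)/def2-SVP in the gas phase.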